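`O[C@@]1([C:5](=[CH2:9])C(=O)C(C)=C1C)CCCCC.C1CCC[CH:2]C1`

A: The bonds to watch are C9-C2 and C9-C5, in `O[C@@]1([C:5](=[CH2:9])C(=O)C(C)=C1C)CCCCC.C1CCC[CH:2]C1>>[C@@]1(O)(CCCCC)[C:5](C(=O)C(=C1C)C)[CH2:9][CH:2]1CCCCC1`. As drawn, the step is an addition of a carbon radical to the methylene carbon of an alkene that bears a carbonyl group. C9-C2 forms, and C9-C5 turns into a single bond.

B: Which groups sit on the reacting atoms?

A: C9 is a methylene carbon with two hydrogens. C5 is a ring atom bonded to the carbonyl carbon and to the ring carbon that holds the hydroxyl and pentyl groups. C2 is the radical carbon of the cyclohexyl radical, with one hydrogen and two ring neighbours.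

B: And the rest of that ring?

A: It is five-membered and holds a second alkene, with a methyl group on each of its carbons. In the product the radical centre is C5.

B: How far apart are C9 and C2 in the transition state, and how far has C9-C5 stretched there?

A: The optimised transition state has a C9-C2 separation of 2.37 Å at the transition state and C9-C5 measuring 1.34 Å in the transition state.

B: What are those lengths on either side of it?

A: The calculation finds C9-C5 of length 1.32 Å at the path's reactant end. The other side has C9-C5 measuring 1.48 Å at the product end and C9-C2 measuring 1.54 Å at the end of the path.

B: What is the barrier, then?

A: Gas-phase electronic energy is meant, counted from the complex of the two partners. The geometries and energies are those of OrbMol v2, a neural network potential. The addition comes with a barrier of 7.7 kcal/mol. Just one starting conformer and arrangement of the partners was followed.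

B: Where does the step come out?

A: Its energy balance is a -30.0 kcal/mol reaction energy between the path's two minima. The potential aims to copy ωB97M-V/def2-TZVPD.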